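`[CH2:8]=[O+:6][O-:7].c1cc([CH:9]=[CH2:4])ccn1>>c1cc([C@H:9]2[O:7][O:6][CH2:8][CH2:4]2)ccn1`

`[CH2:8]=[O+:6][O-:7].C1CC1[CH:9]=[CH2:4]>>C1CC1[C@H:9]1[O:7][O:6][CH2:8][CH2:4]1`

One class holds both reactions shown: taken from left to right as drawn, either one is a 1,3-dipolar cycloaddition of a carbonyl oxide to an alkene.

One change between the two: the group on C9, a 4-pyridyl ring in the 4-pyridyl member and a cyclopropyl ring in the cyclopropyl member. Left-hand side, in each case: two separate molecules. One is the carbonyl oxide, with its methylene carbon C8 double-bonded to O6, which carries a formal plus, and with O7 on O6 carrying a formal minus. The other is the alkene, with C9 double-bonded to its methylene end C4. Right-hand side: one neutral molecule, a five-membered ring running C9, O7, O6, C8, C4 and back to C9. Two new bonds appear, C8-C4 and O7-C9. C8-O6 drops to a single bond, C4-C9 drops to a single bond, and the two formal charges are gone. The group sits directly on C9 on both sides: on an alkene carbon on the left, on the ring carbon bearing O7 on the right. That puts it on an atom whose bonds change. In the 4-pyridyl member, the pyridine nitrogen stands four bonds from C9.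

The same structures, those optimised in the gas phase, are used in both media; two reaction energies within 1.0 kcal/mol of each other are too close to call; otherwise the more negative one is named as the lower; both reaction energies are defined alike: the difference between the separate, relaxed molecules of the two sides, with the left-hand side subtracted; only the medium changes; the reaction energies stay electronic and at B3LYP-D3(BJ)/def2-SVP.

For the reaction energy in the gas phase the calculation returns -66.0 kcal/mol for the 4-pyridyl member and -69.2 kcal/mol for the cyclopropyl member: the cyclopropyl member is lower in reaction energy by 3.2 kcal/mol.

Taken in a conductor-like polarizable continuum model of toluene, the reaction energy is -63.7 kcal/mol in the 4-pyridyl member's case and -66.5 kcal/mol in the cyclopropyl member's: the cyclopropyl member is lower in reaction energy by 2.8 kcal/mol.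

The difference, the cyclopropyl member's reaction energy less the 4-pyridyl member's, is what a formal exchange would cost or give: the cyclopropyl member's reaction forwards together with the 4-pyridyl member's backwards.

From the gas phase to the conductor-like model of toluene, +2.3 kcal/mol is the shift of the 4-pyridyl member's reaction energy and +2.7 kcal/mol that of the cyclopropyl member's; the difference reads -3.2 kcal/mol in the gas phase and -2.8 kcal/mol in the conductor-like model of toluene and so changes by 0.4 kcal/mol.

The count for this class covers 196 pairs built from 175 reactions: this change of medium shifts a reaction energy by 2.3 kcal/mol and the difference within a pair by 0.3 kcal/mol, median sizes; in eight pairs out of ten the difference changes by at most 0.6 kcal/mol; a lower member is named in the gas phase in 136 pairs; in the conductor-like model of toluene that member stays lower in 130, gives way in none, and the call is too close in 6; that count includes this pair.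

On a further pair from this class, take the difference as it stands in the gas phase and use that value in the conductor-like model of toluene: eight pairs out of ten stay within 0.6 kcal/mol; in 130 of the 136 ranked pairs the lower member stays the same; for a single reaction energy the median shift is 2.3 kcal/mol, two times the difference's 0.3 kcal/mol or more; whether the continuum model is right in itself, these counts do not say.

The rule, applied to this pair, misses by 0.4 kcal/mol, within the 0.6 kcal/mol allowed; the cyclopropyl member stays the lower member, in the gas phase and in the conductor-like model of toluene.

How often such an estimate holds was counted on some computed cases of the class; for further cases it may hold less often.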